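At the reactant end of the path I have two molecules to look at: the dipole `[CH2:9]=[O+:1][O-:4]` and the alkene `COC(=O)[C:7](OC(C)=O)=[CH2:5]`. The step as drawn is `[CH2:9]=[O+:1][O-:4].COC(=O)[C:7](OC(C)=O)=[CH2:5]>>COC(=O)[C@@:7]1(OC(C)=O)[CH2:9][O:1][O:4][CH2:5]1`. As drawn, from left to right, this step is a 1,3-dipolar cycloaddition of a carbonyl oxide to an alkene.

Take the dipole from its carbon end. C9 is a methylene carbon, double-bonded to O1. O1 carries the formal plus charge and is bonded to O4, which carries the formal minus charge. Now the alkene. C5 is its bare methylene end, and C7 is the end that carries both the methoxycarbonyl group and the acetoxy group. Each of those groups has a carbonyl of its own, and neither takes part in the drawn bond changes.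

Two bonds form: C9-C7 and O4-C5. So the carbon of the dipole goes to the carbon with the two groups, and the terminal oxygen goes to the methylene end. In the drawing, C9-O1 drops to a single bond and C7-C5 drops to a single bond. O1 stays bonded to both C9 and O4, and C5 stays bonded to C7, so all three atoms of the dipole and both alkene carbons end up in one ring. The drawn product `COC(=O)C1(OC(C)=O)COOC1` is a five-membered ring with two neighbouring oxygens in it. This path runs through an exo, s-cis transition state, with the methoxycarbonyl group as the reference group.

With the atoms named, the numbers can come in. What follows is electronic energy at B3LYP-D3(BJ)/def2-SVP in the gas phase wherever nothing else is named, with each barrier counted from the complex of the two partners. Charges are IAO charges and bond orders are Wiberg bond orders in the IAO basis.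

Where does the transition state lie? The transition state comes at 30% of the stretch of the path in which the bonds change. The atoms to watch there are C9 with C7, and O4 with C5: at 30% of the stretch of the path in which the bonds change the electronic energy at B3LYP-D3(BJ)/def2-SVP in the gas phase is 2.1 kcal/mol above the complex of the two partners, with C9-C7 at 2.56 Å (bond order 0.17), O4-C5 at 2.14 Å (0.29).

How high is the climb to that point? The climb is a barrier in electronic energy above the complex of the two partners at B3LYP-D3(BJ)/def2-SVP in the gas phase that comes to 2.1 kcal/mol. Right beside it stands a barrier in electronic energy above the complex of the two partners at ωB97M-V/def2-TZVP//B3LYP-D3(BJ)/def2-SVP in the gas phase that comes to 3.8 kcal/mol.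

How far have the bond changes come at the transition state? Judged by how far the bond changes have come at the transition state, 20% on average (under 40% early, over 60% late), the transition state is early; the per cent of the stretch says where it lies on the way, which is another measure. The path has a single stage.

How do C9-C7 and O4-C5 stand close to the end of the stretch? At 98% of the stretch of the path in which the bonds change the electronic energy at B3LYP-D3(BJ)/def2-SVP in the gas phase is 41.0 kcal/mol below the complex of the two partners, with C9-C7 at 1.66 Å (bond order 0.89), O4-C5 at 1.45 Å (0.94).

The point at 98% of that stretch is not the path's end: its energy stands 12.6 kcal/mol above the minimum at the product end of the path. The step as a whole has a reaction energy of -53.6 kcal/mol in electronic energy between the minima at the two ends of the path at B3LYP-D3(BJ)/def2-SVP in the gas phase.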